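`C/[C:8](=[CH:1]/[CH:7]=[N:6]/C(F)(F)F)[O:9][SiH:3](C)C`

What do the atoms of this step do, and what can I carry from it to a further step of its class?

Start with the drawing, where a silicon, Si3, carrying one hydrogen and two methyl groups sits on O9, and a trifluoromethyl group sits on N6: `C/[C:8](=[CH:1]/[CH:7]=[N:6]/C(F)(F)F)[O:9][SiH:3](C)C>>C[C:8](/[CH:1]=[CH:7]\[N:6](C(F)(F)F)[SiH:3](C)C)=[O:9]`. As drawn, from left to right, this step is a 1,5-shift of a silyl group from oxygen to nitrogen.

On the left stands a silyl enol ether that also holds an imine. C8 bears a methyl group, O9 and a double bond to C1; C1 and C7 each carry one hydrogen and are joined by a single bond; C7 is double-bonded to N6. On the right stands a methyl ketone whose carbon chain ends in a nitrogen, N6, with three single bonds, to C7, to the carbon of the trifluoromethyl group and to Si3. Both molecules are neutral as drawn, and the two sides are isomers. On the product side N6-Si3 is the new bond, and O9-Si3 is gone. The other changes lie along the chain: C8-O9 rises to a double bond, C1-C8 drops to a single bond, C7-C1 rises to a double bond, and N6-C7 drops to a single bond.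

Electronic energies in the gas phase are used throughout; by reaction energy is meant the difference between the reactant and the product, each at its lowest located minimum; the geometries come from B3LYP-D3(BJ)/def2-SVP and stay the same at both levels. At M06-2X/def2-TZVP this step's reaction energy is 3.0 kcal/mol; at ωB97M-V/def2-TZVP it is 2.1 kcal/mol, a shift of -0.9 kcal/mol. Over 66 counted steps of this class, the median shift is -1.4 kcal/mol and eight of ten fall between -2.1 kcal/mol and -0.7 kcal/mol; this step, one of those counted, lies inside that span. For a further step in this class, the estimate of the reaction energy at ωB97M-V/def2-TZVP is the value at M06-2X/def2-TZVP less 1.4 kcal/mol, give or take 0.7 kcal/mol (how far that span reaches from its median); that margin is on the change of level alone. Worked on this step, 3.0 kcal/mol less 1.4 kcal/mol makes 1.6 kcal/mol, where ωB97M-V/def2-TZVP gives 2.1 kcal/mol, 0.5 kcal/mol away, inside the margin.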